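How high is the barrier of this step, and from where do I count it?

Let us read the drawing before we touch any number: `Cl[C:6]1=[CH:9]C[CH:1]=[CH:5]1.C/[N:4]=[CH:7]/C1CCC1>>C[N:4]1[C@H:9]2C[C@H:1]([CH:5]=[C:6]2Cl)[C@@H:7]1C1CCC1`. Chlorine sits on C6, an inner carbon of the five-membered ring, with C5 and C9 as its ring neighbours. C1 and C9 are the ends of the diene, and a ring methylene group links them. On the other partner, the imine carbon C7 carries a cyclobutyl group and one hydrogen, and N4 carries a methyl group. Two bonds form, C1-C7 and C9-N4. C5-C6 rises to a double bond. C1-C5 drops to a single bond. C6-C9 drops to a single bond. C7-N4 drops to a single bond. As drawn, from left to right, this step is a hetero-Diels-Alder reaction of a diene with a heterodienophile.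

What would one expect from the structures alone? The forecaster reasoned that a five-membered ring would keep the diene's ends close together and let it react readily. It expected the chlorine to lower that reactivity only weakly. It reasoned that the neutral imine would be an unactivated partner. The forecaster expected a clearly higher barrier than for a strongly activated imine. For the reaction energy, the forecaster reasoned that trading two pi bonds for two single bonds would release energy. It thought the carbon-nitrogen pi bond would be too strong to allow the full release of an all-carbon case.

Now to your question. We need one convention for the numbers: from here on, energies are given in electronic energy at ωB97M-V/def2-TZVP//B3LYP-D3(BJ)/def2-SVP in the gas phase and a barrier is counted from the separated molecules, unless something else is named. The saddle point in the calculation is endo, with the cyclobutyl group as reference, and its reacting atoms form a ring of six. The calculation gives this saddle point a barrier of 26.1 kcal/mol above the separated molecules, in electronic energy at ωB97M-V/def2-TZVP//B3LYP-D3(BJ)/def2-SVP in the gas phase. The blind forecast of 22.0 kcal/mol for the barrier in electronic energy above the separated molecules at ωB97M-V/def2-TZVP//B3LYP-D3(BJ)/def2-SVP in the gas phase proved 4.1 kcal/mol too low.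

You also asked where to start counting. The two partners can form a complex, and that minimum is a starting point of its own. From there, the same saddle point has a barrier of 31.1 kcal/mol above the complex of the two partners, in electronic energy at ωB97M-V/def2-TZVP//B3LYP-D3(BJ)/def2-SVP in the gas phase. The level that produced the geometries can be asked about the two zeros as well. Counted from the complex of the two partners the barrier in electronic energy at B3LYP-D3(BJ)/def2-SVP in the gas phase is 7.2 kcal/mol higher than counted from the separated molecules. The depth of the complex is no sharp number here: in a double-zeta basis close partners borrow each other's basis functions, and that lowers both the complex and the transition state by a few kcal/mol against the separated molecules.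

Next, keep the geometries and change the method. On the geometries optimised at B3LYP-D3(BJ)/def2-SVP, the saddle point's and those of the minima on both sides, the barrier in electronic energy above the separated molecules in the gas phase comes to 21.7 kcal/mol at B3LYP-D3(BJ)/def2-SVP, 21.2 kcal/mol at B3LYP-D3(BJ)/6-31G(d), 26.3 kcal/mol at ωB97X-D/6-311+G(d,p) and 26.1 kcal/mol at ωB97M-V/def2-TZVP. Take the shifts one at a time. In electronic energy in the gas phase, the change from B3LYP-D3(BJ)/def2-SVP to B3LYP-D3(BJ)/6-31G(d)//B3LYP-D3(BJ)/def2-SVP moves the barrier, counted from the separated molecules, by 0.5 kcal/mol: the two values count as about the same. In electronic energy in the gas phase, the change from B3LYP-D3(BJ)/def2-SVP to ωB97X-D/6-311+G(d,p)//B3LYP-D3(BJ)/def2-SVP raises the barrier, counted from the separated molecules, by 4.6 kcal/mol.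

Where does the step lead? This step has a reaction energy that comes to -17.0 kcal/mol between the separate, relaxed molecules of the two sides, in electronic energy at ωB97M-V/def2-TZVP//B3LYP-D3(BJ)/def2-SVP in the gas phase. The blind forecast of -18.0 kcal/mol for the reaction energy in electronic energy between the separate, relaxed molecules of the two sides at ωB97M-V/def2-TZVP//B3LYP-D3(BJ)/def2-SVP in the gas phase proved 1.0 kcal/mol too low, which counts as a hit. The path has a reaction energy that comes to -12.0 kcal/mol between the minima at the two ends of the path, in electronic energy at ωB97M-V/def2-TZVP//B3LYP-D3(BJ)/def2-SVP in the gas phase. The same path also has a reaction energy that comes to -7.8 kcal/mol between the minima at the two ends of the path, in electronic energy at B3LYP-D3(BJ)/def2-SVP in the gas phase.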